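The two partners are `C=C=C`, written with labels as `C=[C:4]=[CH2:8]`, and `NNO`, written with labels as `N[NH:9][OH:5]`. In the first, the middle carbon C4 carries two cumulated double bonds, one to the methylene end C8 and one to an unlabelled methylene end that takes no part. In the second, N9 bears an amino group, the hydrogen H9 and the oxygen O5, and O5 in turn bears the hydrogen H5. The products are `C=[CH:4][CH3:8]` and `N[N:9]=[O:5]`. Two hydrogen atoms therefore pass from one molecule to the other. C8-H9 forms and C4-H5 forms. H9-N9 breaks and H5-O5 breaks. As drawn, N9-O5 rises to a double bond and C8-C4 drops to a single bond. The reacting atoms C4, C8, H9, N9, O5 and H5 close a ring of six atoms at the transition state.

From these structures the forecaster reasoned that both hydrogens would travel within one passage with no intermediate. The forecaster argued that the gain of the nitrogen-oxygen double bond and the loss of the cumulated arrangement should give a large driving force, which should keep the barrier down. It reasoned that stretching two bonds to hydrogen at once and bending the linear carbon chain would still cost energy. The forecaster thought that H5 would be the more proton-like hydrogen, and it reasoned, mistakenly, that C4 could spread the developing character over the remaining allyl framework; the cumulated π bonds lie at right angles, so there is no allyl conjugation unless the C8 end twists. H9 was expected to be needed at C8 only once C4 had begun to accept H5, so the forecaster concluded that C4-H5 would change before H9-N9. The forecaster judged that driving force and reorganisation would balance, so that the transition state should be central.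

Two conventions are needed for following the path. For the energies, the level is B3LYP-D3(BJ)/def2-SVP in the gas phase and the energies are given in electronic energy, unless something else is named; a barrier is counted from the complex of the two partners. For the bonds, charges are IAO charges and bond orders are Wiberg bond orders in the IAO basis.

The place to look on the reactant side of the path is at the two hydrogens, each between its old partner and its carbon: at 25% of the stretch of the path in which the bonds change the electronic energy at B3LYP-D3(BJ)/def2-SVP in the gas phase is 20.0 kcal/mol above the complex of the two partners, with C8-H9 at 1.74 Å (bond order 0.10), C4-H5 at 1.67 Å (0.13), H9-N9 at 1.06 Å (0.81), H5-O5 at 1.00 Å (0.74). Where does the top of the profile come? In the calculation the transition state comes at 41% of the stretch of the path in which the bonds change. The climb to that point is a barrier in electronic energy above the complex of the two partners at B3LYP-D3(BJ)/def2-SVP in the gas phase that comes to 26.8 kcal/mol. On the same geometries, the second level yields a barrier in electronic energy above the complex of the two partners at ωB97M-V/def2-TZVP//B3LYP-D3(BJ)/def2-SVP in the gas phase that comes to 37.6 kcal/mol. On the height of the climb, the blind forecast of 22.0 kcal/mol for the barrier in electronic energy above the complex of the two partners at B3LYP-D3(BJ)/def2-SVP in the gas phase came out 4.8 kcal/mol too low. As to the place of the saddle point, the blind forecast that the transition state would be central does not hold: judged by how far the bond changes have come, the transition state is early.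

Beyond the top, the same four contacts are to be read again, now toward the product side: at 76% of the stretch of the path in which the bonds change the electronic energy at B3LYP-D3(BJ)/def2-SVP in the gas phase is 9.4 kcal/mol below the complex of the two partners, with C8-H9 at 1.10 Å (bond order 0.87), C4-H5 at 1.07 Å (0.84), H9-N9 at 1.76 Å (0.08), H5-O5 at 1.62 Å (0.08). The blind forecast that the path would run in one stage holds: the path has a single stage. Turning to the sequence of the bond changes: the forecast that C4-H5 would change before H9-N9 along the path stays open: the calculation does not settle it.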